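Read from `CO/[CH:2]=[CH:1]/[CH:4]=[CH2:3].C[C:8](C1CC1)=[S:5]>>CO[C@H:2]1[CH:1]=[CH:4][CH2:3][S:5][C@@:8]1(C)C1CC1`, C2-C8 and C3-S5 are the two bonds to be made, and C8-S5 drops to a single bond. As drawn, from left to right, this step is a hetero-Diels-Alder reaction of a diene with a thiocarbonyl compound. The diene `[CH2:3]=[CH:4]/[CH:1]=[CH:2]/OC` is a chain of four carbons, C2, C1, C4 and C3, with its double bonds at C2-C1 and C4-C3. C2 carries a methoxy group and one hydrogen, and C3 is a methylene end. In the thioketone `C[C:8](=[S:5])C1CC1`, the reacting carbon C8 bears a methyl group and a cyclopropyl group beside its double bond to S5. In the step, C2-C1 and C4-C3 each drop to a single bond, and C1-C4 rises to a double bond. At the saddle point the reacting atoms form a ring of six atoms, endo with the cyclopropyl group as reference. The product `CO[C@H:2]1[CH:1]=[CH:4][CH2:3][S:5][C@@:8]1(C)C1CC1` holds a new six-membered ring that contains sulfur. Its C2 bears the methoxy group, one hydrogen and C8; its C8 bears the methyl group, the cyclopropyl group, C2 and S5; and its C3 is a methylene group bonded to S5. The class here is one where two molecules meet at the saddle point; the barriers stand above the separated molecules, and B3LYP-D3(BJ)/def2-SVP, gas phase, supplied energies, geometries and harmonic frequencies. Zero-point energy is what a molecule's vibrations keep at absolute zero; a barrier takes in its change from starting point to saddle point. This step's barrier is 9.9 kcal/mol in electronic energy and 11.4 kcal/mol with zero-point energy: a correction of +1.5 kcal/mol. Four in five corrections among 148 counted steps of this class fall between +0.9 kcal/mol and +1.8 kcal/mol; the median is +1.4 kcal/mol; the step told here lies inside that range. The electronic barrier of a further step, raised by 1.4 kcal/mol, estimates the barrier with zero-point energy; the margin, 0.5 kcal/mol, was enough for at least four in five counted steps. Here: 11.3 kcal/mol by the sum, 11.4 kcal/mol by the calculation: 0.1 kcal/mol apart, inside the margin.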